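`CC(C)(C)O[C:10]1=[C:1](C(F)(F)F)[O:7][C:6](=[O:2])[C:3]1=[O:4]`

Which groups sit on or next to the reacting atoms here? On C10 you find a tert-butoxy group, bound through its ether oxygen, and on C1 a trifluoromethyl group, while C3 and C6 are neighbouring carbonyl carbons, with O4 on C3 and O2 on C6. Here is the step as drawn: `CC(C)(C)O[C:10]1=[C:1](C(F)(F)F)[O:7][C:6](=[O:2])[C:3]1=[O:4]>>CC(C)(C)O[C:10]([C:1](C(F)(F)F)=[O:7])=[C:3]=[O:4].[C-:6]#[O+:2]`. As drawn, from left to right, this step is a loss of carbon monoxide from a furan-2,3-dione to an alpha-oxoketene. What do you have on the left? One molecule, `CC(C)(C)O[C:10]1=[C:1](C(F)(F)F)[O:7][C:6](=[O:2])[C:3]1=[O:4]`, with a single five-membered ring of one oxygen and four carbons. And on the right? Two molecules: the open-chain alpha-oxoketene `CC(C)(C)O[C:10](=[C:3]=[O:4])[C:1](=[O:7])C(F)(F)F` and carbon monoxide, `[C-:6]#[O+:2]`. Which bonds are gone? Two of them, O7-C6 and C6-C3, both at C6, and both break in this step. On the right, C6 is bound to O2 alone. Is any bond new between atoms that were apart on the left? None is: every bond of the product side joins atoms already bonded in the reactant. What changes among those bonds, as drawn? O7-C1 rises to a double bond, and O7 is now the oxygen of a ketone whose carbon, C1, bears the trifluoromethyl group. C10-C1 drops to a single bond. C3-C10 rises to a double bond, and C10, C3 and O4 make up the ketene unit. C6-O2 rises to a triple bond, drawn with a negative charge on C6 and a positive charge on O2. Everything here is at B3LYP-D3(BJ)/def2-SVP in the gas phase, the geometries and harmonic frequencies too; throughout this class one molecule becomes two; each reaction energy is the difference between the separate, relaxed molecules of the two sides: what the product side has, less what the reactant side has; each species counts as an ideal gas at 1 atm, 298.15 K. This step's reaction energy: 24.5 kcal/mol in electronic energy, 9.7 kcal/mol in free energy; the correction is -14.8 kcal/mol. The entropy term alone comes to -12.1 kcal/mol: two molecules move and turn freely where one did, and what was vibration is now free motion; the rest of the correction, -2.7 kcal/mol, is zero-point energy and thermal enthalpy. Over 8,144 computed steps of every class in which one molecule becomes two (up to 24 non-hydrogen atoms), -15.1 kcal/mol is the median correction, and from -17.1 kcal/mol to -13.3 kcal/mol lie four in five; for a similar step of a class not counted here: take 15.1 kcal/mol off its electronic reaction energy; margin 2.0 kcal/mol. That margin comes from the steps counted, most of which lose a small molecule, and does not hold for every class: many steps that split a molecule take off about 18 kcal/mol. Narrowed to this class (350 counted steps) the median correction is -15.7 kcal/mol and four in five fall between -16.2 kcal/mol and -14.9 kcal/mol; this step lies over that range. The finer rule puts the reaction energy in free energy of a further step of the class at its electronic reaction energy less 15.7 kcal/mol, margin 0.8 kcal/mol (how far that range reaches from its median); such a margin covers the correction alone and says nothing of how accurate either reaction energy is. On this step the coarser rule gives 9.4 kcal/mol against 9.7 kcal/mol computed: 0.3 kcal/mol apart, inside the coarser rule's margin of 2.0 kcal/mol. The class's rule on this step: 24.5 kcal/mol less 15.7 kcal/mol gives 8.8 kcal/mol, 0.9 kcal/mol from the computed 9.7 kcal/mol, outside the class's margin of 0.8 kcal/mol; here the coarser rule comes nearer. With the geometries unchanged, a better level, ωB97M-V/def2-TZVP, gives this step an electronic reaction energy of +17.2 kcal/mol.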